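What is the barrier of the step that turns `[CH3:6][C@@H:2](C=O)[N+:3](C)(C)[O-:7]` into `C=CC=O` and `CN(C)O`, given that one saddle point can be quoted as several different numbers?

The bond H6-O7 has to form, H6-C6 and C2-N3 have to break, and C6-C2 rises to a double bond, all in the same step. The hydrogen H6 passes from the methyl carbon C6 to the oxygen O7. The positive formal charge sits on N3 and the negative one on O7 in the reactant, and both products are neutral. The aldehyde group stays on C2, and the two methyl groups stay on N3. In the transition state of this step, the aldehyde carbonyl group is s-trans to the forming C6-C2 double bond.

How high does that saddle point stand above the reactant? What becomes of the number when the kind of energy changes, when the level of theory changes on the same geometries, and when a continuum solvent enters?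

Unless something else is named, an energy here is an electronic energy at ωB97M-V/def2-TZVP on geometries from B3LYP-D3(BJ)/def2-SVP in the gas phase, and a barrier is counted from the reactant at its lowest located minimum. For this step the calculation finds a barrier of 24.1 kcal/mol in electronic energy above the reactant at its lowest located minimum at ωB97M-V/def2-TZVP//B3LYP-D3(BJ)/def2-SVP in the gas phase.

Take the kinds of energy in turn. Counting zero-point motion, the same saddle point carries a barrier of 20.2 kcal/mol in electronic energy with zero-point energy above the reactant at its lowest located minimum at ωB97M-V/def2-TZVP//B3LYP-D3(BJ)/def2-SVP in the gas phase. The enthalpy of activation is the difference in enthalpy between the saddle point and the reactant, the heat taken up in reaching the saddle point at constant pressure. On that scale the step has a barrier of 20.2 kcal/mol in enthalpy above the reactant at its lowest located minimum at ωB97M-V/def2-TZVP//B3LYP-D3(BJ)/def2-SVP in the gas phase. Free energy comes next, with a barrier of 20.1 kcal/mol in free energy (harmonic, 1 atm) above the reactant at its lowest located minimum at ωB97M-V/def2-TZVP//B3LYP-D3(BJ)/def2-SVP in the gas phase. The treatment of the low modes is the next choice, and it yields a barrier of 20.1 kcal/mol in free energy (low modes after Grimme, 1 atm) above the reactant at its lowest located minimum at ωB97M-V/def2-TZVP//B3LYP-D3(BJ)/def2-SVP in the gas phase. The standard state is the last choice, which brings a barrier of 20.1 kcal/mol in free energy (harmonic, 1 M) above the reactant at its lowest located minimum at ωB97M-V/def2-TZVP//B3LYP-D3(BJ)/def2-SVP in the gas phase and a barrier of 20.1 kcal/mol in free energy (low modes after Grimme, 1 M) above the reactant at its lowest located minimum at ωB97M-V/def2-TZVP//B3LYP-D3(BJ)/def2-SVP in the gas phase. Written as shifts, going from electronic energy to enthalpy at B3LYP-D3(BJ)/def2-SVP in the gas phase lowers the barrier, counted from the reactant at its lowest located minimum, by 3.9 kcal/mol, and going from electronic energy to free energy (harmonic, 1 M) at B3LYP-D3(BJ)/def2-SVP in the gas phase lowers the barrier, counted from the reactant at its lowest located minimum, by 4.0 kcal/mol.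

Now the level of theory. Keeping the structures of the saddle point and of the minima on both sides as B3LYP-D3(BJ)/def2-SVP gave them, the barrier in electronic energy above the reactant at its lowest located minimum in the gas phase is 11.3 kcal/mol at B3LYP-D3(BJ)/def2-SVP, 14.4 kcal/mol at B3LYP-D3(BJ)/def2-TZVP, 17.9 kcal/mol at ωB97X-D/def2-SVP and 24.1 kcal/mol at ωB97M-V/def2-TZVP. Read as shifts, in electronic energy in the gas phase, the change from B3LYP-D3(BJ)/def2-SVP to B3LYP-D3(BJ)/def2-TZVP//B3LYP-D3(BJ)/def2-SVP raises the barrier, counted from the reactant at its lowest located minimum, by 3.2 kcal/mol, and in electronic energy in the gas phase, the change from B3LYP-D3(BJ)/def2-SVP to ωB97X-D/def2-SVP//B3LYP-D3(BJ)/def2-SVP raises the barrier, counted from the reactant at its lowest located minimum, by 6.7 kcal/mol.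

Last come the continuum media, each under two models. For the first medium, going from the gas phase to a conductor-like polarizable continuum model of acetonitrile at B3LYP-D3(BJ)/def2-SVP, in electronic energy, raises the barrier, counted from the reactant at its lowest located minimum, by 5.5 kcal/mol, and going from the gas phase to the SMD (solvation model based on density) continuum model of acetonitrile at B3LYP-D3(BJ)/def2-SVP, in electronic energy, raises the barrier, counted from the reactant at its lowest located minimum, by 4.4 kcal/mol. For the second medium, going from the gas phase to a conductor-like polarizable continuum model of toluene at B3LYP-D3(BJ)/def2-SVP, in electronic energy, raises the barrier, counted from the reactant at its lowest located minimum, by 2.9 kcal/mol, and going from the gas phase to the SMD (solvation model based on density) continuum model of toluene at B3LYP-D3(BJ)/def2-SVP, in electronic energy, raises the barrier, counted from the reactant at its lowest located minimum, by 1.8 kcal/mol.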